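Question: what is the barrier of the step `c1csc([C:5]#[N+:8][O-:3])c1.C/[CH:4]=[CH:9]/[N+](=O)[O-]>>C[C@@H:4]1[C:5](c2cccs2)=[N:8][O:3][C@H:9]1[N+](=O)[O-]`, and which numbers can that one word stand for?

C5-C4 and O3-C9 are the two bonds that have to form. C4-C9 drops to a single bond. C5-N8 is drawn triple on the left and double on the right. The new ring holds C4, C5, N8, O3 and C9, five atoms, with the methyl group on C4, the thiophene ring on C5 and the nitro group on C9. The step drawn here, read from left to right, is a 1,3-dipolar cycloaddition of a nitrile oxide to an alkene.

How high does the saddle point stand? In which kind of energy is it counted, and from which zero? Here the level is ωB97M-V/def2-TZVP//B3LYP-D3(BJ)/def2-SVP in the gas phase, energies are told in electronic energy and a barrier is measured from the separated molecules, save where something else is named. The calculation gives a 12.5 kcal/mol barrier at ωB97M-V/def2-TZVP//B3LYP-D3(BJ)/def2-SVP in the gas phase, in electronic energy, above the separated molecules.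

What happens as the bare electronic energy is corrected, one term at a time? The first correction yields a 13.4 kcal/mol barrier at ωB97M-V/def2-TZVP//B3LYP-D3(BJ)/def2-SVP in the gas phase, in electronic energy with zero-point energy, above the separated molecules. The next yields a 12.9 kcal/mol barrier at ωB97M-V/def2-TZVP//B3LYP-D3(BJ)/def2-SVP in the gas phase, in enthalpy, above the separated molecules.

The free energy of activation is the free-energy difference between the saddle point and its starting state, the quantity that enters the rate constant of a step. For this quantity the step has a 25.8 kcal/mol barrier at ωB97M-V/def2-TZVP//B3LYP-D3(BJ)/def2-SVP in the gas phase, in free energy (harmonic, 1 atm), above the separated molecules. The treatment of the low modes comes next, with a 27.0 kcal/mol barrier at ωB97M-V/def2-TZVP//B3LYP-D3(BJ)/def2-SVP in the gas phase, in free energy (low modes after Grimme, 1 atm), above the separated molecules. The standard state is the last setting on this ladder, and the step has a 23.9 kcal/mol barrier at ωB97M-V/def2-TZVP//B3LYP-D3(BJ)/def2-SVP in the gas phase, in free energy (harmonic, 1 M), above the separated molecules. Both settings in combination bring a 25.1 kcal/mol barrier at ωB97M-V/def2-TZVP//B3LYP-D3(BJ)/def2-SVP in the gas phase, in free energy (low modes after Grimme, 1 M), above the separated molecules.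

From where is the barrier counted? The two partners also form a complex at the reactant end of the path, a starting point of its own. That zero gives an 18.6 kcal/mol barrier at ωB97M-V/def2-TZVP//B3LYP-D3(BJ)/def2-SVP in the gas phase, in electronic energy, above the complex of the two partners. It also gives a 20.5 kcal/mol barrier at ωB97M-V/def2-TZVP//B3LYP-D3(BJ)/def2-SVP in the gas phase, in free energy (harmonic, 1 M), above the complex of the two partners. How far apart do the two zeros lie? Counted from the complex of the two partners the barrier in electronic energy at B3LYP-D3(BJ)/def2-SVP in the gas phase is 8.8 kcal/mol higher than counted from the separated molecules. The depth of the complex is no sharp number here: in a double-zeta basis close partners borrow each other's basis functions, and that lowers both the complex and the transition state by a few kcal/mol against the separated molecules.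

Where does the step lead? The step has a reaction energy of -43.1 kcal/mol at ωB97M-V/def2-TZVP//B3LYP-D3(BJ)/def2-SVP in the gas phase, in electronic energy, between the minima at the two ends of the path. The step shows a reaction energy of -32.2 kcal/mol at B3LYP-D3(BJ)/def2-SVP in the gas phase, in electronic energy, between the minima at the two ends of the path.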